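The bonds to be made and broken stand in the labels of `Fc1ccc([N:9]=[N+:1]=[N-:4])cc1.C[C:2]#[C:7]C(F)F>>C[c:2]1[n:9](-c2ccc(F)cc2)[n:1][n:4][c:7]1C(F)F`: N9-C2 and N4-C7 form, and no pair of atoms bonded on the left is drawn apart on the right. As drawn, from left to right, this step is a 1,3-dipolar cycloaddition of an azide to an alkyne. The azide is a chain of three nitrogens, N9, N1 and N4, with the formal positive charge on N1 and the formal negative charge on N4. N9-N1 and N1-N4 are both drawn as double bonds. N9 is the nitrogen bonded to a benzene ring, and that ring carries a fluorine atom para to N9. The other partner is an internal alkyne with the triple bond C2-C7. C2 carries a methyl group and C7 carries a difluoromethyl group, and neither alkyne carbon bears a hydrogen. The drawing fixes one orientation of the two partners: the aryl-bearing N9 is paired with the methyl-bearing C2, and the negatively charged N4 is paired with the difluoromethyl-bearing C7. New in the product is a five-membered ring of three nitrogens and two carbons, drawn with no formal charge, in which C2-C7 is a ring bond. On geometries from B3LYP-D3(BJ)/def2-SVP throughout: electronic energies in the gas phase, with barriers from the complex of the two partners. The barrier of this step: 20.1 kcal/mol at B3LYP/def2-SVP; 20.2 kcal/mol at B3LYP-D3(BJ)/def2-SVP; the move, +0.1 kcal/mol. In its class the 93 steps computed alike have a median move of -1.0 kcal/mol; eight of ten of those steps lie between -1.9 kcal/mol and +0.4 kcal/mol: this step lies inside that span. The class moves by -1.0 kcal/mol in the median, by less than its allowance; on a single step the median may help or not; what carries over to a next step computed alike is the barrier at B3LYP/def2-SVP plus the class's median, with an allowance of 1.4 kcal/mol, as an estimate of the barrier at B3LYP-D3(BJ)/def2-SVP: for eight of ten or more of the counted steps the allowance was enough. By themselves this step's two barriers differ by 0.1 kcal/mol; the sum comes to 19.1 kcal/mol with the median, 1.1 kcal/mol away: within the allowance; here the barrier at B3LYP/def2-SVP taken as it is lies nearer than the sum. The 93 steps counted do not include this step.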